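Start with what is drawn: the furyl ketone `[CH3:6][C:8]1=[C:5]([C:2](=[O:7])c2ccco2)CCCC1` and the aldehyde `[CH3:6][C:8]1=[C:5]([CH:2]=[O:7])CCCC1`. Both molecules are built on a six-membered carbon ring with one double bond in it. That double bond joins C5 and C8. C8 bears the methyl carbon C6, and C5 bears the carbonyl carbon C2, which carries O7. The furyl case in full is `c1coc([C:2]([C:5]2=[C:8]([CH3:6])CCCC2)=[O:7])c1>>c1coc(/[C:2](=[C:5]2\CCCC[C:8]2=[CH2:6])[OH:7])c1`, and the hydrogen case is `C1CC[C:5]([CH:2]=[O:7])=[C:8]([CH3:6])C1>>C1CC/[C:5](=[CH:2]/[OH:7])[C:8](=[CH2:6])C1`. H6 moves from C6 to O7: the H6-C6 bond breaks and the H6-O7 bond forms. As drawn, C6-C8 and C5-C2 each rise to a double bond, while C8-C5 and C2-O7 each drop to a single bond.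

The one change between the two molecules is the group on C2: a 2-furyl ring in one, a hydrogen in the other. That group sits right next to O7, the atom that takes up H6.

The forecaster reasoned that the furyl ring would conjugate with the carbonyl group in the reactant and that part of this stabilization would be lost on the way to the transition state. A second penalty was expected from the reacting shape: bringing O7 toward C6 would push the furyl ring against the ring methylene next to C5 and twist it out of conjugation. The forecaster concluded that both effects would add to the furyl barrier and that the hydrogen member would have the lower barrier, and it guessed a figure for the gap.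

Unless something else is named, barriers are counted from the reactant at its lowest located minimum and given in electronic energy, in the gas phase, at ωB97M-V/def2-TZVP//B3LYP-D3(BJ)/def2-SVP. The blind forecast that the hydrogen member would have the lower barrier does not hold: the barrier in electronic energy above the reactant at its lowest located minimum at ωB97M-V/def2-TZVP//B3LYP-D3(BJ)/def2-SVP in the gas phase for the hydrogen member, 33.2 kcal/mol, is higher than that for the 2-furyl member, 31.7 kcal/mol. On the size of the gap, the blind forecast of 2.0 kcal/mol for the gap by which the hydrogen member would lie below the other, both barriers taken in electronic energy above the reactant at its lowest located minimum at ωB97M-V/def2-TZVP//B3LYP-D3(BJ)/def2-SVP in the gas phase, came out 3.5 kcal/mol too large. Set side by side, the barrier in electronic energy above the reactant at its lowest located minimum at ωB97M-V/def2-TZVP//B3LYP-D3(BJ)/def2-SVP in the gas phase of the 2-furyl member lies 1.5 kcal/mol below that of the hydrogen member.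

Now the transition state of each member, beginning at O7, the neighbour of C2. The bond orders are of Wiberg's kind, in the IAO basis and the charges are IAO charges, at B3LYP-D3(BJ)/def2-SVP. At this atom, the charge on O7 at the transition state of the hydrogen member, -0.42 e, is more positive than that at the transition state of the 2-furyl member, -0.45 e. Moving on to the bonds to H6 themselves, the two members are about the same in the H6-O7 distance, the H6-C6 distance, the charge on H6 and the charge on C6, all at the transition state. Within each member, at the transition state of the hydrogen member, H6-C6 and H6-O7 are about equally far along, and H6-C6 and H6-O7 are about equally far along at the transition state of the 2-furyl member. Along the path, the transition state is central in both members.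

The step ends at `C=C1CCCC/C1=C(/O)c1ccco1` for the 2-furyl member and at `C=C1CCCC/C1=C/O` for the hydrogen member, and the reaction energy in electronic energy between the reactant and the product, each at its lowest located minimum at ωB97M-V/def2-TZVP//B3LYP-D3(BJ)/def2-SVP in the gas phase for the hydrogen member, 14.9 kcal/mol, is higher than that for the 2-furyl member, 11.4 kcal/mol. The geometry method has its own pair of barriers, and the barrier in electronic energy above the reactant at its lowest located minimum at B3LYP-D3(BJ)/def2-SVP in the gas phase for the 2-furyl member, 27.2 kcal/mol, is lower than that for the hydrogen member, 30.2 kcal/mol.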